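The forecaster had the drawn structures, the bonds that change, the level and the medium in front of it. It could count atoms and read off formal charges, but it could see no energy, no length and no bond order of the calculation. The reaction as drawn is `c1ccc([CH:3]=[N+:2]=[N-:8])cc1.CC[C:9]#[CH:4]>>CC[C:9]1=[CH:4][C@H:3](c2ccccc2)[N:2]=[N:8]1`. As drawn, from left to right, this step is a 1,3-dipolar cycloaddition of a diazo compound to an alkyne. Partner A is `[N-:8]=[N+:2]=[CH:3]c1ccccc1`, which bears N2, C3 and N8, and partner B is `[CH:4]#[C:9]CC`, which bears C4 and C9.

In partner A, C3 carries a phenyl ring and one hydrogen and is joined to N2, which bears a formal positive charge. N2 is joined in turn to N8, which bears a formal negative charge. In partner B, C4 is the terminal carbon of the triple bond and C9 carries the ethyl group. Two bonds form, C3-C4 and N8-C9, so a ring of five atoms closes. The product ring is drawn with C3-N2 single, C4-C9 double and N8-N2 double.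

How high should the climb be? The forecaster reasoned that the phenyl group on C3 would stabilise the dipole and raise the barrier somewhat. It judged that the ethyl group would leave the triple bond unactivated. From these two points it guessed a figure for the barrier in electronic energy.

How long should the forming bonds be at the transition state? The forecaster expected the nucleophilic diazo carbon to lead the attack. It reasoned that C3-C4 should be the more advanced bond and that N8-C9 should lag, and it guessed a distance for each.

What should the transition state look like? The forecaster reasoned that both distances would stay above their product values. It pictured the alkyne as not yet strongly bent. It concluded that the transition state should lie early in a strongly exothermic reaction.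

The energies settle the first question. What follows is electronic energy at ωB97M-V/def2-TZVP on geometries from B3LYP-D3(BJ)/def2-SVP in the gas phase, with each barrier counted from the separated molecules, wherever nothing else is named. For the step as a whole the calculation finds a -53.4 kcal/mol reaction energy at ωB97M-V/def2-TZVP//B3LYP-D3(BJ)/def2-SVP in the gas phase, in electronic energy, between the separate, relaxed molecules of the two sides. A first estimate of the climb is a 13.5 kcal/mol barrier at B3LYP-D3(BJ)/def2-SVP in the gas phase, in electronic energy, above the separated molecules. That estimate can be split between the two partners. The electronic distortion energy of partner B at B3LYP-D3(BJ)/def2-SVP in the gas phase, 8.6 kcal/mol, is smaller than that of partner A, 18.2 kcal/mol. The 18.2 kcal/mol of electronic energy to distort partner A, the 8.6 kcal/mol of electronic energy to distort partner B and the electronic interaction energy of -13.3 kcal/mol between them add up to the barrier of 13.5 kcal/mol in electronic energy above the separated molecules at B3LYP-D3(BJ)/def2-SVP in the gas phase. Between the frontier orbitals of the partners, the gap from the HOMO of partner A to the LUMO of partner B at B3LYP-D3(BJ)/def2-SVP, 6.6 eV, is larger than the gap from the HOMO of partner B to the LUMO of partner A at B3LYP-D3(BJ)/def2-SVP, 5.6 eV. The figure for the step is a 16.9 kcal/mol barrier at ωB97M-V/def2-TZVP//B3LYP-D3(BJ)/def2-SVP in the gas phase, in electronic energy, above the separated molecules, and the blind forecast of 16.0 kcal/mol for the barrier in electronic energy above the separated molecules at ωB97M-V/def2-TZVP//B3LYP-D3(BJ)/def2-SVP in the gas phase proved 0.9 kcal/mol too low, which counts as a hit.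

The geometry of the saddle point settles the second question. The path runs in one stage, and the saddle point has a single imaginary frequency of 468i cm-1. The optimised structure has C3-C4 at 2.23 Å at the transition state, and the forecast of 2.25 Å for C3-C4 proved 0.02 Å too long, which counts as a hit. At the nitrogen end of the new ring stands N8-C9 at 2.31 Å. The forecast of 2.55 Å for N8-C9 proved 0.24 Å too long. The product end of the path has C3-C4 at 1.50 Å at the product end of the path and N8-C9 at 1.44 Å.

The electrons settle the third question. Bond orders are Wiberg bond orders in the IAO basis and charges are IAO charges, at B3LYP-D3(BJ)/def2-SVP. The new links at the transition state show a C3-C4 bond order of 0.30 at the transition state and an N8-C9 bond order of 0.25. The bonds already present in the partners show a C3-N2 bond order of 1.26, a C4-C9 bond order of 2.55 and an N8-N2 bond order of 2.27. Across the gap between the partners, partner A has given up 0.07 e of charge at the transition state, and partner B has taken up 0.07 e of charge at the transition state. C3-C4 makes up 61% of the stretching of the two forming bonds in the imaginary mode, and N8-C9 makes up 39% of the stretching of the two forming bonds in the imaginary mode. C3-C4 stands at 30% of its change in bond order at the transition state, and N8-C9 stands at 24% of its change in bond order, with a synchronicity of 0.88 at the transition state. The two forming bonds have made 27% of their change in bond order on average at the transition state, and the blind forecast that the transition state would be early holds: this is an early transition state.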